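Here is the step as drawn: `CCS[C@@:2](C)([N@@H+:3]1C[C@@H](O)[C@@H](O)[C@H]1CCn1cc(-c2ccccc2)nn1)[O-:11].[c:5]1([nH:6]cccc1)=[O:7]>>O[C@@H]1[C@@H](C[N:3]([C@@H]1CCn1cc(nn1)-c1ccccc1)[C@@:2]([OH:11])(SCC)C)O.[c:5]1([OH:7])[n:6]cccc1`. In the substrate, C2 carries an ethylthio group, a methyl group, the negatively charged O11 and the ring nitrogen N3. N3 carries the positive charge and H3. In the pyridone, H6 sits on N6, N6 is bonded to C5, and C5 bears O7. The step is a proton relay via 2-pyridone which converts a zwitterionic tetrahedral adduct into the neutral form.

Two bonds form, O11-H6 and H3-O7. Two bonds break, N3-H3 and N6-H6. The substrate gives up H3 from N3 and takes the former H6 on O11, while the pyridone gives up H6 from N6 and takes the former H3 on O7. On the product side, O11 carries the former H6, O7 carries the former H3, and neither N3 nor N6 carries a hydrogen or a charge. Two protons change hands here, and that raises plain questions. How do the four bonds compare at the saddle point? What happens to the carbon-oxygen bonds next to the two oxygens?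

For the bonds that break, the optimised structure has an N3-H3 distance of 1.05 Å at the start of the path and N6-H6 at 1.06 Å at the path's reactant end. The two bonds that form have O11-H6 measuring 0.99 Å at the end of the path and H3-O7 at 1.00 Å at the path's product end. Now the saddle point. Which oxygen holds its incoming proton closer? H3-O7 at the saddle, 1.46 Å, is longer than O11-H6, 1.17 Å. And which nitrogen has let its proton go further? N6-H6 at the transition state, 1.32 Å, is longer than N3-H3, 1.11 Å.

One note on the next numbers: GFN2-xTB provided the Wiberg bond orders. Around H6, the saddle point has an O11-H6 bond order of 0.48 at the transition state beside an N6-H6 bond order of 0.39. Around H3, the same structure has an N3-H3 bond order of 0.67 beside an H3-O7 bond order of 0.21. For the two carbon-oxygen bonds, the calculation finds a C2-O11 bond order of 1.16 and an O7-C5 bond order of 1.38.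

How high is the climb for all this? Behind the energies and coordinates stands the neural network potential OrbMol v2. The measure is gas-phase electronic energy, from the starting minimum, where nothing else is named; in that minimum the molecules form a single complex. In the calculation, this step has a barrier that comes to 4.2 kcal/mol. And where does the step finish? The computed balance is a reaction energy of -5.2 kcal/mol between the minima at either end, where the products remain together as one complex. The barrier comes from one starting conformer. The potential mimics ωB97M-V/def2-TZVPD. The energy of the saddle point was lowered by three tenths of a kcal/mol, a shift fitted to DFT on related steps.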